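`[N-:5]=[N+:7]=[O:2].COC(=O)OC[C:3]#[CH:6]`

Five atoms, O2, N7, N5, C3 and C6, make up the ring in which the bonds change, and the reaction as drawn shows where each one starts: `[N-:5]=[N+:7]=[O:2].COC(=O)OC[C:3]#[CH:6]>>COC(=O)OC[c:3]1[n:5][n:7][o:2][cH:6]1`.

The step drawn here, read from left to right, is a 1,3-dipolar cycloaddition of nitrous oxide to an alkyne.

What are the two molecules on the left? Nitrous oxide, `[N-:5]=[N+:7]=[O:2]`, is a chain of three atoms, with N7 in the middle carrying the formal positive charge, N5 at one end carrying the formal negative charge, and O2 at the other end. The alkyne, `[CH:6]#[C:3]COC(=O)OC`, has its triple bond between C3 and C6. C6 is the terminal carbon and bears a hydrogen, and C3 bears a methylene group whose oxygen leads into a methyl carbonate.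

What stands on the right? One molecule, `COC(=O)OCc1conn1`, a neutral five-membered ring of one oxygen, two nitrogens and two carbons, in which the formal charges of nitrous oxide are gone.

Which bonds are new? O2-C6 forms and N5-C3 forms: the oxygen end of nitrous oxide joins the carbon with the hydrogen, and its negatively charged nitrogen end joins the carbon with the methylene group.

Which bonds are gone? The double bonds O2-N7 and N7-N5 of nitrous oxide and the triple bond C6-C3 of the alkyne are gone as drawn, and each of these atom pairs stands in the product as a ring bond.

Both reaction energies are taken between the separate, relaxed molecules of the two sides, the reactant side's energy being taken off the product side's; the class is one in which two molecules become one; the geometries, the harmonic frequencies and the energies all come from one level, B3LYP-D3(BJ)/def2-SVP in the gas phase.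

This step's reaction energy: -48.2 kcal/mol in electronic energy, -44.3 kcal/mol with zero-point energy; the correction is +3.9 kcal/mol.

The correction is a change in zero-point energy, the energy that every vibration keeps even at absolute zero: one molecule made from two has more vibrations than the two had together.

Class aside, over 30,156 computed steps in which two molecules become one, none larger than 28 non-hydrogen atoms, the corrections have their median at +4.5 kcal/mol; +3.4 kcal/mol to +5.6 kcal/mol holds four in five; where no class is known, the rule by the count of molecules serves: add 4.5 kcal/mol to the electronic reaction energy and keep a margin of 1.1 kcal/mol. That margin comes from the classes counted, most of them cycloadditions, and holds less often outside them.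

Counting this class alone, 119 steps give a median correction of +3.6 kcal/mol, four in five between +3.3 kcal/mol and +3.8 kcal/mol; this step's own correction lies over that range.

Knowing the class sharpens the estimate: add 3.6 kcal/mol to the electronic reaction energy of a further step to reach the one with zero-point energy, margin 0.3 kcal/mol, that range's farthest reach from its median, which covers at least four in five of the counted steps; such a margin covers the correction alone and says nothing of how accurate either reaction energy is.

Here the rule by the count of molecules yields -43.7 kcal/mol and the calculation -44.3 kcal/mol: a gap of 0.6 kcal/mol, inside that rule's margin of 1.1 kcal/mol.

The class's rule on this step: -48.2 kcal/mol plus 3.6 kcal/mol gives -44.6 kcal/mol, which lies 0.3 kcal/mol from the computed -44.3 kcal/mol, inside the class's margin of 0.3 kcal/mol; here the class's rule comes nearer; since the class's margin is the longer side of the class's range, a step beyond the end nearer the median can still lie inside that margin.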